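The four-membered ring of `N#Cc1cccc([C@@H:2]2[CH2:8][C:4](=O)[CH2:7]2)c1` is made of C2, C8, C4 and C7. C2 bears one hydrogen and a benzene ring, and that benzene ring carries a cyano group meta to C2. C4 is the carbonyl carbon. C7 and C8 are methylene carbons, and each of them links C2 to C4.

The step as drawn is `N#Cc1cccc([C@@H:2]2[CH2:8][C:4](=O)[CH2:7]2)c1>>N#Cc1cccc([CH:2]=[CH2:7])c1.O=[C:4]=[CH2:8]`. Read from the labels, C8-C2 breaks and C7-C4 breaks; C8-C4 rises to a double bond and C2-C7 rises to a double bond. C4 keeps its oxygen and C2 keeps its benzene ring.

The step drawn here, read from left to right, is a [2+2] cycloreversion of a cyclobutanone to a ketene and an alkene.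

One saddle point can be quoted as several numbers, all correct. So how high is the barrier of this step in bare electronic energy? The level is ωB97M-V/def2-TZVP//B3LYP-D3(BJ)/def2-SVP in the gas phase and the energies are given in electronic energy, unless something else is named; a barrier is counted from the reactant at its lowest located minimum. The calculation finds a barrier in electronic energy above the reactant at its lowest located minimum at ωB97M-V/def2-TZVP//B3LYP-D3(BJ)/def2-SVP in the gas phase that comes to 49.6 kcal/mol.

What happens to that figure once zero-point energy is included? With it, the step has a barrier in electronic energy with zero-point energy above the reactant at its lowest located minimum at ωB97M-V/def2-TZVP//B3LYP-D3(BJ)/def2-SVP in the gas phase that comes to 47.6 kcal/mol.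

And the enthalpy? The enthalpy of activation is the heat taken up at constant pressure as the reactant passes to the saddle point. For this ring opening the figure is a barrier in enthalpy above the reactant at its lowest located minimum at ωB97M-V/def2-TZVP//B3LYP-D3(BJ)/def2-SVP in the gas phase that comes to 47.7 kcal/mol.

What does free energy make of the same saddle point? In the harmonic treatment the step has a barrier in free energy (harmonic, 1 atm) above the reactant at its lowest located minimum at ωB97M-V/def2-TZVP//B3LYP-D3(BJ)/def2-SVP in the gas phase that comes to 48.2 kcal/mol. With the low modes handled after Grimme, the step has a barrier in free energy (low modes after Grimme, 1 atm) above the reactant at its lowest located minimum at ωB97M-V/def2-TZVP//B3LYP-D3(BJ)/def2-SVP in the gas phase that comes to 47.8 kcal/mol.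

What remains among the kinds of energy is the standard state: where do the two free energies stand when it is switched? The harmonic treatment now brings a barrier in free energy (harmonic, 1 M) above the reactant at its lowest located minimum at ωB97M-V/def2-TZVP//B3LYP-D3(BJ)/def2-SVP in the gas phase that comes to 48.2 kcal/mol. The treatment after Grimme brings a barrier in free energy (low modes after Grimme, 1 M) above the reactant at its lowest located minimum at ωB97M-V/def2-TZVP//B3LYP-D3(BJ)/def2-SVP in the gas phase that comes to 47.8 kcal/mol.

The next question leaves the structures alone. What does each level of theory give on the same geometries? With the saddle point and the minima on both sides kept as optimised at B3LYP-D3(BJ)/def2-SVP, the barrier in electronic energy above the reactant at its lowest located minimum in the gas phase comes to 40.8 kcal/mol at B3LYP-D3(BJ)/def2-SVP, 37.6 kcal/mol at B3LYP-D3(BJ)/def2-TZVP, 47.3 kcal/mol at M06-2X/6-311+G(d,p), 52.7 kcal/mol at ωB97X-D/def2-SVP and 49.6 kcal/mol at ωB97M-V/def2-TZVP.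

How does each of these stand against the level at which the geometries were optimised? Going from B3LYP-D3(BJ)/def2-SVP to B3LYP-D3(BJ)/def2-TZVP//B3LYP-D3(BJ)/def2-SVP, in electronic energy in the gas phase, lowers the barrier, counted from the reactant at its lowest located minimum, by 3.2 kcal/mol. Going from B3LYP-D3(BJ)/def2-SVP to M06-2X/6-311+G(d,p)//B3LYP-D3(BJ)/def2-SVP, in electronic energy in the gas phase, raises the barrier, counted from the reactant at its lowest located minimum, by 6.6 kcal/mol. Going from B3LYP-D3(BJ)/def2-SVP to ωB97X-D/def2-SVP//B3LYP-D3(BJ)/def2-SVP, in electronic energy in the gas phase, raises the barrier, counted from the reactant at its lowest located minimum, by 11.9 kcal/mol.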